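`COC(=O)C[N+:1](=[CH2:7])[O-:5].C1COC([C:8]#[N:3])O1`

What stays the same in both reactions is one partner, `COC(=O)C[N+:1](=[CH2:7])[O-:5]`, with the methylene end C7 and the oxygen O5 both attached to N1 and the methyl ester group further out on N1. What it meets is a cyano group in each case, and the two new bonds are also the same: C7-N3 forms and O5-C8 forms, and the reacting atoms close a ring of five atoms. The step is drawn in full for the 1,3-dioxolan-2-yl member as `COC(=O)C[N+:1](=[CH2:7])[O-:5].C1COC([C:8]#[N:3])O1>>COC(=O)C[N:1]1[CH2:7][N:3]=[C:8](C2OCCO2)[O:5]1`. On the way, C7-N1 drops to a single bond, and the triple bond of the cyano group ends up as a double bond.

So what differs? Only the group on C8: the cyano partner is `C1COC([C:8]#[N:3])O1` in one member and `CCC[C:8]#[N:3]` in the other. That group stands directly on an atom that gains a bond, and N3, which gains the other bond, is the neighbour of that atom. Three things have to be known before anything can be said about this change. Does the barrier respond to it at all, and by how much? Does the response reach only the new bond at C8, or the one at N3 as well? And where does each step end?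

The barrier comes first, and a sceptic wants the convention stated: energies are given in electronic energy at ωB97M-V/def2-TZVP//B3LYP-D3(BJ)/def2-SVP in the gas phase and a barrier is counted from the separated molecules, unless something else is named. For the change of group, the calculation finds that going from the 1,3-dioxolan-2-yl member to the propyl member raises the barrier in electronic energy above the separated molecules at ωB97M-V/def2-TZVP//B3LYP-D3(BJ)/def2-SVP in the gas phase by 2.6 kcal/mol, from 7.7 kcal/mol to 10.3 kcal/mol. One method alone invites a check, and the method used for the geometries offers one. There, the barrier in electronic energy above the separated molecules at B3LYP-D3(BJ)/def2-SVP in the gas phase for the propyl member, 5.7 kcal/mol, is higher than that for the 1,3-dioxolan-2-yl member, 2.7 kcal/mol.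

Two barriers leave the transition states themselves still to be seen. Any talk of progress along a bond needs a yardstick: the bond orders are of Wiberg's kind, in the IAO basis, at B3LYP-D3(BJ)/def2-SVP. As for the position of each saddle point on its path, the transition state is early in both members.

The group stands on C8. The bond to ask about next is O5-C8, the new bond at that very atom. In the optimised structures, O5-C8 at the transition state of the 1,3-dioxolan-2-yl member, 1.86 Å, is shorter than that bond at the transition state of the propyl member, 1.92 Å. Then comes the neighbouring atom, and the new bond at N3. Here the calculation has C7-N3 at the transition state of the propyl member, 2.05 Å, is shorter than that bond at the transition state of the 1,3-dioxolan-2-yl member, 2.11 Å.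

Lengths alone do not tell how evenly the two bonds change. For the propyl member, the computed bond orders answer this: at the transition state of the propyl member, C7-N3 and O5-C8 are about equally far along. Set side by side, the two members are about the same in the share of its change in bond order that C7-N3 has made and the share of its change in bond order that O5-C8 has made, all at the transition state.

Where does each step end? The products are `COC(=O)CN1CN=C(C2OCCO2)O1` and `CCCC1=NCN(CC(=O)OC)O1`, each holding a ring of five atoms. For the energy of these two ends, the calculation has the reaction energy in electronic energy between the separate, relaxed molecules of the two sides at ωB97M-V/def2-TZVP//B3LYP-D3(BJ)/def2-SVP in the gas phase for the propyl member, -30.7 kcal/mol, is higher than that for the 1,3-dioxolan-2-yl member, -33.5 kcal/mol.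

And the C7-N3 distance at the transition state, beside the barrier?

In this pair the lower barrier in electronic energy above the separated molecules at ωB97M-V/def2-TZVP//B3LYP-D3(BJ)/def2-SVP in the gas phase goes with the longer C7-N3 distance at the transition state.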